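`CC(C)CC[N:6](C)C.[CH3:4][Br:3]`

Let me start with what is drawn. N6 carries two methyl groups and a branched alkyl chain. The branch point stands on the third chain carbon counted from N6. C4 is a methyl carbon, and its only heavy neighbour is Br3. The reaction is `CC(C)CC[N:6](C)C.[CH3:4][Br:3]>>CC(C)CC[N+:6](C)(C)[CH3:4].[Br-:3]`. N6-C4 forms. C4-Br3 breaks. On the right, N6 carries a positive formal charge and Br3 stands as bromide.

As drawn, from left to right, this step is a Menshutkin reaction (an amine with an alkyl halide).

How high is the pass, and where does it lead? Before I touch a number, I set down a blind forecast from the structures alone. The forecaster judged the lone pair on N6 to be readily available. It expected the branched chain to add little to the barrier. It pictured an unencumbered backside approach at C4. It reasoned that bromide would be a good leaving group. The forecaster judged such quaternizations moderately slow at room temperature. It reasoned that the electronic barrier should lie somewhat under the free-energy barrier because the entropic penalty of bringing two molecules together would go uncounted.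

The forecaster reasoned that making ions from neutral molecules would cost energy without a surrounding medium. It reasoned that the continuum would stabilize the ions enough to turn the step downhill. It thought the new N6-C4 bond somewhat stronger than the C4-Br3 bond. The forecaster counted the products as separated solvated ions and expected energy to be released.

Now I fix my convention. Energies are given in electronic energy at ωB97M-V/def2-TZVP//B3LYP-D3(BJ)/ma-def2-SVP (with p functions on hydrogen) in a conductor-like polarizable continuum model of acetonitrile, unless something else is named, and a barrier is counted from the separated molecules; the geometries were optimised in that medium too.

I begin with the saddle point itself. The calculation gives a barrier in electronic energy above the separated molecules at ωB97M-V/def2-TZVP//B3LYP-D3(BJ)/ma-def2-SVP (with p functions on hydrogen) in a conductor-like polarizable continuum model of acetonitrile that comes to 10.3 kcal/mol. The blind forecast of 20.0 kcal/mol for the barrier in electronic energy above the separated molecules at ωB97M-V/def2-TZVP//B3LYP-D3(BJ)/ma-def2-SVP (with p functions on hydrogen) in a conductor-like polarizable continuum model of acetonitrile lies 9.7 kcal/mol over the calculated value.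

Next I move the zero. The two partners also form a complex, and that minimum is a starting point of its own. It comes with a barrier in electronic energy above the complex of the two partners at ωB97M-V/def2-TZVP//B3LYP-D3(BJ)/ma-def2-SVP (with p functions on hydrogen) in a conductor-like polarizable continuum model of acetonitrile that comes to 10.0 kcal/mol.

What happens to the two zeros at the level of the geometry? The barrier in electronic energy at B3LYP-D3(BJ)/ma-def2-SVP (with p functions on hydrogen) in a conductor-like polarizable continuum model of acetonitrile counted from the complex of the two partners and that counted from the separated molecules lie 0.8 kcal/mol apart, which counts as about the same. The depth of the complex is no sharp number here: in a double-zeta basis close partners borrow each other's basis functions, and that lowers both the complex and the transition state by a few kcal/mol against the separated molecules.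

I keep the geometries and change the level. The barrier in electronic energy above the separated molecules in a conductor-like polarizable continuum model of acetonitrile, always with the saddle point and the minima on both sides as optimised at B3LYP-D3(BJ)/ma-def2-SVP (with p functions on hydrogen), comes to 4.5 kcal/mol at B3LYP-D3(BJ)/ma-def2-SVP (with p functions on hydrogen), 5.5 kcal/mol at B3LYP-D3(BJ)/def2-TZVP, 7.9 kcal/mol at PBE0-D3(BJ)/def2-TZVP, 10.0 kcal/mol at ωB97X-D/def2-TZVP and 10.3 kcal/mol at ωB97M-V/def2-TZVP.

The medium comes last among the barriers. I take the three continua in turn. Going from the gas phase to a conductor-like polarizable continuum model of dichloromethane at B3LYP-D3(BJ)/ma-def2-SVP (with p functions on hydrogen), both on the geometries optimised in a conductor-like polarizable continuum model of acetonitrile, in electronic energy, lowers the barrier, counted from the separated molecules, by 5.9 kcal/mol. Next, going from the gas phase to a conductor-like polarizable continuum model of acetonitrile at B3LYP-D3(BJ)/ma-def2-SVP (with p functions on hydrogen), both on the geometries optimised in a conductor-like polarizable continuum model of acetonitrile, in electronic energy, lowers the barrier, counted from the separated molecules, by 6.7 kcal/mol. Then going from the gas phase to a conductor-like polarizable continuum model of water at B3LYP-D3(BJ)/ma-def2-SVP (with p functions on hydrogen), both on the geometries optimised in a conductor-like polarizable continuum model of acetonitrile, in electronic energy, lowers the barrier, counted from the separated molecules, by 6.9 kcal/mol.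

Now I follow the step to its end. The path closes with a reaction energy of -31.8 kcal/mol in electronic energy between the minima at the two ends of the path at B3LYP-D3(BJ)/ma-def2-SVP (with p functions on hydrogen) in a conductor-like polarizable continuum model of acetonitrile. I also note a reaction energy of -29.7 kcal/mol in electronic energy between the minima at the two ends of the path at ωB97M-V/def2-TZVP//B3LYP-D3(BJ)/ma-def2-SVP (with p functions on hydrogen) in a conductor-like polarizable continuum model of acetonitrile. The separated sides show a reaction energy of -26.2 kcal/mol in electronic energy between the separate, relaxed molecules of the two sides at ωB97M-V/def2-TZVP//B3LYP-D3(BJ)/ma-def2-SVP (with p functions on hydrogen) in a conductor-like polarizable continuum model of acetonitrile. The blind forecast of -10.0 kcal/mol for the reaction energy in electronic energy between the separate, relaxed molecules of the two sides at ωB97M-V/def2-TZVP//B3LYP-D3(BJ)/ma-def2-SVP (with p functions on hydrogen) in a conductor-like polarizable continuum model of acetonitrile lies 16.2 kcal/mol over the calculated value.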